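We stand at the reactant end of the path, with two molecules on the board: `[O-][N+]#Cc1cccc(F)c1` and `C#COCC`. Let us write the whole step out with its labels, since every atom we talk about today is named there: `Fc1cccc([C:6]#[N+:7][O-:5])c1.CCO[C:2]#[CH:3]>>CCO[c:2]1[c:6](-c2cccc(F)c2)[n:7][o:5][cH:3]1`.

The step drawn here, read from left to right, is a 1,3-dipolar cycloaddition of a nitrile oxide to an alkyne.

Take the left-hand molecule. C6 carries the benzene ring with its fluorine and is joined to N7 by a triple bond. N7 bears the positive charge and is bonded to O5, which bears the negative charge. In the other molecule, C2 carries the ethoxy group, C3 carries a hydrogen, and a triple bond joins the two.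

Now the right-hand side of the drawing. Two bonds form, C6-C2 and O5-C3. C2 and C3 were already joined, and so were C6, N7 and O5, so a ring of five atoms closes, running C2, C6, N7, O5, C3. The ethoxy group now stands on C2, right beside C6 with its benzene ring, and C3 keeps its hydrogen. C6-N7 and C2-C3, drawn triple on the left, both lie inside the ring on the right. The formal charges on N7 and O5 are gone.

That is what the drawing tells us. For the rest we need the conventions on the board. The setting, unless another is named: electronic energy, B3LYP-D3(BJ)/def2-SVP, the gas phase, with a barrier measured from the complex of the two partners. Bond orders are Wiberg bond orders in the IAO basis.

The pairs to watch are C6 with C2 and O5 with C3. In the calculation, at 3% of the stretch of the path in which the bonds change, the electronic energy at B3LYP-D3(BJ)/def2-SVP in the gas phase is 13.9 kcal/mol above the complex of the two partners, with C6-C2 at 2.51 Å (bond order 0.07), O5-C3 at 2.51 Å (0.07).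

Where on the path does the transition state lie? The transition state comes at 25% of the stretch of the path in which the bonds change.

And how far have the bond changes come there? Judged by how far the bond changes have come at the transition state, 20% on average (under 40% early, over 60% late), the transition state is early; the per cent of the stretch says where it lies on the way, which is another measure.

How high is that transition state? The calculation gives an 18.3 kcal/mol barrier at B3LYP-D3(BJ)/def2-SVP in the gas phase, in electronic energy, above the complex of the two partners. Right beside it stands a 21.1 kcal/mol barrier at ωB97M-V/def2-TZVP//B3LYP-D3(BJ)/def2-SVP in the gas phase, in electronic energy, above the complex of the two partners.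

We go back to the atoms C6, C2, O5 and C3 on the product side of the transition state. What lengths and bond orders do C6-C2 and O5-C3 reach at the last point of the stretch we take? The optimised path has it that at 99% of the stretch of the path in which the bonds change, the electronic energy at B3LYP-D3(BJ)/def2-SVP in the gas phase is 63.4 kcal/mol below the complex of the two partners, with C6-C2 at 1.51 Å (bond order 1.11), O5-C3 at 1.45 Å (1.04).

From the point at 99% of that stretch the energy has 13.5 kcal/mol yet to fall to the minimum at the product end of the path. Overall the step has a reaction energy of -76.9 kcal/mol at B3LYP-D3(BJ)/def2-SVP in the gas phase, in electronic energy, between the minima at the two ends of the path.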